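`CCOC(=O)C[C@:1]1([F:8])[N:3]=[N:5]1`

The reacting carbon, C1, carries a fluorine, F8, and a methylene group, and that methylene group is bonded to the carbonyl carbon of an ethyl ester. The other two neighbours of C1 are the nitrogens N3 and N5, which bear no further group. The step as drawn is `CCOC(=O)C[C@:1]1([F:8])[N:3]=[N:5]1>>CCOC(=O)C[C:1][F:8].[N:3]#[N:5]`. As drawn, from left to right, this step is a loss of dinitrogen from a diazirine to a carbene.

The reactant `CCOC(=O)C[C:1]1([F:8])[N:3]=[N:5]1` is one neutral molecule with a three-membered ring made of one carbon and two nitrogens. C1 has four bonded neighbours in this molecule, and the ring holds a double bond between the two nitrogens. The product side has two separate neutral molecules. One is the carbene `CCOC(=O)C[C:1][F:8]`, which has no ring. Its C1 has two bonded neighbours, F8 and the methylene carbon, bears no hydrogen and is drawn with no formal charge. The other is dinitrogen, `[N:3]#[N:5]`, made of N3 and N5 alone. C1-N3 and C1-N5, both single bonds as drawn, break in this step. The product side has no newly bonded pair of atoms. N3-N5 is drawn as a double bond in the ring and as a triple bond in dinitrogen.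

Each reaction energy is taken between the separate, relaxed molecules of the two sides; the two levels differ in how the energy is computed, not in the structures: the geometries are those of B3LYP-D3(BJ)/def2-SVP; all energies are electronic energies in the gas phase. The reaction energy of this step is 14.0 kcal/mol at B3LYP-D3(BJ)/def2-SVP, 7.3 kcal/mol at ωB97M-V/def2-TZVP: a shift of -6.7 kcal/mol. In this class, with 107 steps counted, the shift has its median at -6.2 kcal/mol; -6.8 kcal/mol to -5.3 kcal/mol holds eight of ten; among those counted, this step lies inside that span. For a further step in this class, take 6.2 kcal/mol off the value at B3LYP-D3(BJ)/def2-SVP, and the result estimates that step's reaction energy at ωB97M-V/def2-TZVP, usually to within 0.9 kcal/mol, as far as that span reaches from the median; the margin is on the shift between the two levels alone, not on how accurate either level is. For this step the rule yields 14.0 kcal/mol less 6.2 kcal/mol, that is 7.8 kcal/mol; the calculation at ωB97M-V/def2-TZVP has 7.3 kcal/mol; the difference, 0.5 kcal/mol, is inside the margin.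

How often such an estimate holds was counted on some computed cases of the class; for further cases it may hold less often.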